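Let us start with what the forecaster had in front of it: the structures, the bonds that change, the level and the medium, and no number of the calculation. It could see no energy, no distance and no bond order. On the board we draw `C[C:7](C)=[S+:4][O-:1].COC(OC)[C:2]#[CH:5]>>COC(OC)[C:2]1=[CH:5][C:7](C)(C)[S:4][O:1]1`.

As drawn, from left to right, this step is a 1,3-dipolar cycloaddition of a sulfine (a thiocarbonyl oxide) to an alkyne.

Partner A is `C[C:7](C)=[S+:4][O-:1]`, which bears O1, S4 and C7, and partner B is `[CH:5]#[C:2]C(OC)OC`, which bears C2 and C5. We read the drawing slowly. C7 carries two methyl groups and is joined to S4, and S4 is joined to O1. C5 carries a hydrogen, and C2 carries the carbon with the two methoxy groups. C7-C5 and O1-C2 form, and the product ring has five atoms.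

The forecaster reasoned that the sulfine would be a fairly reactive partner and the alkyne a poor one. It thought that the two methyl groups on C7 should add some resistance. It also reasoned that the cost of bringing two molecules together in the gas phase would come on top of the electronic barrier. From these it arrived at a figure for the free-energy barrier. For the geometry, it reasoned that O1 would be a weaker partner than C7. It expected the group on C2 to hold the oxygen end back as well. The forecaster concluded that O1-C2 should stand longer than C7-C5 at the saddle point. It judged that two sigma bonds in place of two pi bonds would make the step strongly exergonic. From that it inferred that the transition state should be central.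

Now we open the calculation, and we begin with the frontier orbitals. The gap from the HOMO of partner A to the LUMO of partner B at B3LYP-D3(BJ)/def2-SVP, 7.0 eV, is larger than the gap from the HOMO of partner B to the LUMO of partner A at B3LYP-D3(BJ)/def2-SVP, 5.7 eV.

Next come the energies. The level is ωB97M-V/def2-TZVP//B3LYP-D3(BJ)/def2-SVP in the gas phase and the energies are given in free energy (harmonic, 1 atm), unless something else is named; a barrier is counted from the separated molecules. Each partner has to be bent into its saddle-point shape, and here the electronic distortion energy of partner A at B3LYP-D3(BJ)/def2-SVP in the gas phase, 16.4 kcal/mol, is larger than that of partner B, 9.8 kcal/mol. The 16.4 kcal/mol of electronic energy to distort partner A, the 9.8 kcal/mol of electronic energy to distort partner B and the electronic interaction energy of -13.3 kcal/mol between them add up to the barrier of 12.9 kcal/mol in electronic energy above the separated molecules at B3LYP-D3(BJ)/def2-SVP in the gas phase. For the whole climb the calculation arrives at a barrier of 36.5 kcal/mol in free energy (harmonic, 1 atm) above the separated molecules at ωB97M-V/def2-TZVP//B3LYP-D3(BJ)/def2-SVP in the gas phase. The blind forecast of 27.0 kcal/mol for the barrier in free energy (harmonic, 1 atm) above the separated molecules at ωB97M-V/def2-TZVP//B3LYP-D3(BJ)/def2-SVP in the gas phase was 9.5 kcal/mol too low. Between the two ends of the step we have a reaction energy of -33.8 kcal/mol in free energy (harmonic, 1 atm) between the separate, relaxed molecules of the two sides at ωB97M-V/def2-TZVP//B3LYP-D3(BJ)/def2-SVP in the gas phase.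

We turn to the geometry of the saddle point, where the optimised structure has C7-C5 at 2.15 Å at the transition state. The forecast of 2.22 Å for C7-C5 was 0.07 Å too long, which counts as a hit. At the oxygen end we find O1-C2 at 2.20 Å. The forecast of 2.40 Å for O1-C2 was 0.20 Å too long. The path ends with C7-C5 at 1.51 Å at the product end of the path and O1-C2 at 1.36 Å.

That leaves the look of the transition state. By bond order is meant the Wiberg bond order in the IAO basis, at B3LYP-D3(BJ)/def2-SVP. Along the path the bonds change in one stage. How far have the two new bonds come? We write down a bond order of 0.37 for C7-C5 at the transition state and a bond order of 0.28 for O1-C2. Within the three bonds of the old frameworks, we have a bond order of 1.27 for C7-S4, a bond order of 2.47 for C5-C2 and a bond order of 1.15 for S4-O1. Back on the new bonds, C7-C5 stands at 37% of its change in bond order. Likewise, O1-C2 stands at 26% of its change in bond order. On average the two forming bonds stand at 32% of their change in bond order. The blind forecast that the transition state would be central does not hold: this is an early transition state.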